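In the step `FC(F)(F)[C:5]([CH2:7][C@@H:8](c1ccccc1)[CH:3]=[CH2:9])=[CH2:6]>>FC(F)(F)[C:5](=[CH2:7])[CH2:6][CH2:9]/[CH:3]=[CH:8]/c1ccccc1`, a trifluoromethyl group sits on C5, and a phenyl group and a hydrogen sit on C8. As drawn, from left to right, this step is a Cope rearrangement.

The reactant `[CH2:9]=[CH:3][C@@H:8]([CH2:7][C:5](=[CH2:6])C(F)(F)F)c1ccccc1` is an open chain of six carbon atoms with a carbon-carbon double bond at each end. One double bond joins C5 to the methylene end C6, and the other joins C3 to the methylene end C9. C5 bears the trifluoromethyl group and is joined to C7, a methylene group that links it to C8. C8 is a stereocentre: it bears the phenyl group and a hydrogen, and it is joined to C7 and C3. C3 bears one hydrogen and stands between C8 and C9.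

Six bonds change between these atoms. C9-C6 forms, joining the two methylene ends of the chain, and C8-C7, the single bond at the centre of the chain, breaks. C9-C3 drops to a single bond, and C5-C6 drops to a single bond. C3-C8 rises to a double bond, and C7-C5 rises to a double bond. At the saddle point, the reacting atoms C3, C5, C6, C7, C8 and C9 form a ring of six atoms in a chair shape.

The product `[CH2:7]=[C:5]([CH2:6][CH2:9]/[CH:3]=[CH:8]/c1ccccc1)C(F)(F)F` has two adjacent methylene groups, C6 and C9, linking C5 to C3. C5 keeps the trifluoromethyl group and now bears C7 as its methylene end. C8 now bears the phenyl group and a hydrogen on a double bond to C3, drawn trans.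

Both barriers are electronic energies in the gas phase, counted from the reactant at its lowest located minimum, on geometries from B3LYP-D3(BJ)/def2-SVP. From M06-2X/def2-TZVP to ωB97M-V/def2-TZVP this step's barrier goes from 31.3 kcal/mol to 33.7 kcal/mol: by +2.4 kcal/mol. For that change the class's median is +2.2 kcal/mol over 506 steps computed alike; eight of ten lie between +1.8 kcal/mol and +2.8 kcal/mol; this step lies inside that span. The barrier at M06-2X/def2-TZVP with the class's median added came within 0.6 kcal/mol of the barrier at ωB97M-V/def2-TZVP in eight of ten or more of these steps: allow for as much on a next step of the class. On this step itself 31.3 kcal/mol with the median added gives 33.5 kcal/mol, 0.2 kcal/mol from the 33.7 kcal/mol at ωB97M-V/def2-TZVP: within that allowance.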